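The bonds to be made and broken are read from the labelled reaction `C[N+:6](C)([CH2-:7])[CH2:3][CH2:1]C1CC1>>C[N:6](C)[CH3:7].C1CC1[CH:1]=[CH2:3]`: H1-C7 is new, while H1-C1 and C3-N6 are gone. The step drawn here, read from left to right, is an alpha',beta elimination of a free ammonium ylide over five centres, the ylide carbon taking the beta hydrogen, giving an alkene and a tertiary amine. The left side is one molecule, `[CH2-:7][N+:6](C)(C)[CH2:3][CH2:1]C1CC1`. Its N6 carries the formal positive charge and four carbon substituents: two methyl groups, the methylene carbon C7 with the formal negative charge, and C3 of a two-carbon chain. C3 is a methylene carbon bonded to C1, and C1 bears H1, one further hydrogen and a cyclopropyl ring. The right side holds two neutral molecules. The amine `C[N:6](C)[CH3:7]` has three methyl groups on N6, and C7 is one of them, with the former H1 as its third hydrogen. In the alkene `[CH2:3]=[CH:1]C1CC1`, C1-C3 rises to a double bond. C3 is a terminal methylene carbon, and C1 bears the cyclopropyl ring and one hydrogen. By reaction energy is meant the difference between the separate, relaxed molecules of the two sides; only the level of the energy changes: the geometries are those of B3LYP-D3(BJ)/def2-SVP; electronic energies in the gas phase are used throughout. From B3LYP/def2-SVP to B3LYP-D3(BJ)/def2-SVP this step's reaction energy goes from -49.3 kcal/mol to -41.7 kcal/mol; the shift is +7.6 kcal/mol. Within the class, over 34 counted steps, the shift has its median at +7.7 kcal/mol; +6.8 kcal/mol to +7.9 kcal/mol holds eight of ten; this step, one of those counted, lies inside that span. On a further step of the class, add 7.7 kcal/mol to its reaction energy at B3LYP/def2-SVP to estimate the one at B3LYP-D3(BJ)/def2-SVP; the margin is 0.9 kcal/mol, that span's farthest reach from its median; such a margin covers the move from one level to the other and says nothing of the error left at the second. For this step the rule yields -49.3 kcal/mol plus 7.7 kcal/mol, that is -41.6 kcal/mol; at B3LYP-D3(BJ)/def2-SVP the calculation gives -41.7 kcal/mol, 0.1 kcal/mol away, inside the margin.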